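The forecaster had the structures in front of it, along with the bonds that change, the level and the medium, and it had none of the numbers of the calculation. The step it looked at is this one: `C1[CH:9]=[CH:6][CH:7]=[CH:8]1.CCOC(=O)[C:4]#[C:5]CC>>CCOC(=O)[C:4]1=[C:5](CC)[C@@H:9]2C[C@H:8]1[CH:7]=[CH:6]2`. The step drawn here, read from left to right, is a Diels-Alder reaction with an alkyne as the dienophile. Turning an acyl group about its bond to the alkyne carbon can give more than one saddle point, and only one of them is given here, so its barrier is not shown to be the lowest; in a check of twelve reactions of ester and ketone alkynes (b3lyp-d3bj with def2-svp, three starts each, one group turned) two or three were found, the next about as high as the lowest on ten. Partner A is `[CH:6]1=[CH:9]C[CH:8]=[CH:7]1`, which bears C6, C7, C8 and C9, and partner B is `CC[C:5]#[C:4]C(=O)OCC`, which bears C4 and C5.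

C4 carries the ester group and C5 carries the ethyl group. C9 and C8 are the two end carbons of the diene part of partner A, and the methylene carbon between them ends up as a bridge in the product. C9-C5 and C8-C4 form, and the ring they close has six carbons: C4, C5, C9, C6, C7 and C8. C6-C7 rises to a double bond, while C9-C6 and C7-C8 each drop to a single bond and C5-C4 drops from a triple to a double bond.

The forecaster reasoned that the ester group on C4 would pull electron density out of the triple bond and place the large coefficient of the acceptor orbital on C5. It reasoned that the ethyl group on C5 would offset part of this. The forecaster expected C9-C5 to be somewhat shorter than C8-C4 at the transition state. The forecaster judged that an alkyne should be a poorer partner than the matching alkene, and it argued that partner A and the ester group should make up for much of that. The forecaster concluded that these points should fix the barrier at a single figure, counted from the separated molecules. It reasoned that turning a triple bond and two double bonds into a ring should release a great deal of energy, and it expected the transition state to be early on that account.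

What does the calculation give for all this? The level is ωB97M-V/def2-TZVP//B3LYP-D3(BJ)/def2-SVP in the gas phase, the energies are given in electronic energy and a barrier is counted from the separated molecules, unless something else is named. The path runs in one stage. The saddle point has a single imaginary frequency of 401i cm-1. Over the whole step the calculation finds a -40.9 kcal/mol reaction energy at ωB97M-V/def2-TZVP//B3LYP-D3(BJ)/def2-SVP in the gas phase, in electronic energy, between the separate, relaxed molecules of the two sides.

The climb can be split into the bending of each partner and the attraction between the bent partners. The 15.5 kcal/mol of electronic energy to distort partner A, the 12.5 kcal/mol of electronic energy to distort partner B and the electronic interaction energy of -16.0 kcal/mol between them add up to the barrier of 12.0 kcal/mol in electronic energy above the separated molecules at B3LYP-D3(BJ)/def2-SVP in the gas phase. Next comes the height of the barrier itself. Level after level on the same structures (the saddle point and the minima on both sides, from B3LYP-D3(BJ)/def2-SVP), the barrier in electronic energy above the separated molecules in the gas phase reads 12.0 kcal/mol at B3LYP-D3(BJ)/def2-SVP, 15.2 kcal/mol at B3LYP-D3(BJ)/def2-TZVP, 15.8 kcal/mol at M06-2X/6-311+G(d,p), 16.1 kcal/mol at ωB97X-D/def2-SVP and 16.9 kcal/mol at ωB97M-V/def2-TZVP. The blind forecast of 18.0 kcal/mol for the barrier in electronic energy above the separated molecules at ωB97M-V/def2-TZVP//B3LYP-D3(BJ)/def2-SVP in the gas phase lies 1.1 kcal/mol over the calculated value and counts as a hit.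

Now the new bonds at the saddle point. At the ethyl-bearing end of the alkyne, the optimised structure has C9-C5 at 2.12 Å at the transition state. The forecast of 2.22 Å for C9-C5 is 0.10 Å longer than the calculated value and counts as a hit. At the ester-bearing end it has C8-C4 at 2.36 Å. The forecast of 2.30 Å for C8-C4 is 0.06 Å shorter than the calculated value and counts as a hit. For comparison, the finished molecule has C9-C5 at 1.54 Å at the product end of the path and C8-C4 at 1.54 Å.

By bond order is meant the Wiberg bond order in the IAO basis, by charge the IAO charge, at B3LYP-D3(BJ)/def2-SVP. Looking at the frontier orbitals of the two partners, the gap from the HOMO of partner B to the LUMO of partner A at B3LYP-D3(BJ)/def2-SVP, 6.7 eV, is larger than the gap from the HOMO of partner A to the LUMO of partner B at B3LYP-D3(BJ)/def2-SVP, 5.0 eV. As for charge, partner A has given up 0.14 e of charge at the transition state, and partner B has taken up 0.14 e of charge at the transition state.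

How far have the bonds come at the saddle point? The two new ones show C9-C5 with a bond order of 0.39 at the transition state and C8-C4 with a bond order of 0.25. Inside partner A, the ring carbons show C6-C7 with a bond order of 1.39, C9-C6 with a bond order of 1.43 and C7-C8 with a bond order of 1.50. The triple bond of partner B appears as C5-C4 with a bond order of 2.34. C9-C5 has covered 39% of the way to its product bond order, and C8-C4 has covered 26% of the way to its product bond order. On average the two forming bonds stand at 33% of their change in bond order. The blind forecast that the transition state would be early holds: the saddle point is early.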